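`c1(cnc2cc(ccc2c1)N[C:7]([N:4]1[CH2:6][CH2:2][CH:5]([CH2:9][CH2:3]1)[c:8]1ccc(cc1)C)=[O:1])CN1CCCC1`

Every bond stays in place across this step, and the urea on N4, the methyl-bearing benzene ring on C5 and the quinoline with its pyrrolidine arm all keep their connections. Here is the molecule, with start and end drawn alike: `c1(cnc2cc(ccc2c1)N[C:7]([N:4]1[CH2:6][CH2:2][CH:5]([CH2:9][CH2:3]1)[c:8]1ccc(cc1)C)=[O:1])CN1CCCC1`

Reading the drawing, the moving ring is C2-C6-N4-C3-C9-C5, with N4 carrying the carbonyl carbon C7 and C5 carrying the aryl carbon C8. The motion is a piperidine ring moving out of its chair. These notes follow that one step along the ring's path. A neural network potential named OrbMol v2 yielded the structures and energies. C8 on C5 is equatorial in the starting chair. From the chair the ring moves to a boat-like form.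

The forecaster started from N4, reasoning that its lone pair was delocalised into the carbonyl C7-O1, which left the nitrogen nearly planar and softened the torsions about its ring bonds. Leaving the chair, it judged, demanded eclipsing several ring bonds at once, and the cheaper torsions at N4 put the barrier slightly below that of the parent all-carbon ring. It thought the aryl group on C5 could stay pseudo-equatorial and rotate freely, adding only a small penalty, with any flagpole-type contact across the ring escaped by relaxing into a twist form. It treated the urea as a spectator, with no ring substituents on C3 or C6 to disturb it, and it set aside the distant quinoline and pyrrolidine arms apart from a tiny shift if the molecule folded. For the end point it pictured a twist-boat sitting above the chair through residual eclipsing and lost staggering, eased a little by the planar nitrogen.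

Now for the calculation. The potential stands in for ωB97M-V in def2-TZVPD. The numbers below all come from that one path, read point by point. Numbers mean gas-phase electronic energy, measured from the first minimum. The path climbs to a saddle point 5.9 kcal/mol above the start. The path was followed from a single initial conformer. On the barrier the forecaster offered 10.0 kcal/mol, which is 4.1 kcal/mol too high. The end lies 3.3 kcal/mol above the start. For the end minus the start the forecast stood at 5.0 kcal/mol, 1.7 kcal/mol too high. The boat-like form sits behind a return barrier of 2.6 kcal/mol.

The ring geometry fills in the rest of the story, with N4 as the atom to watch. The total of the bond angles around N4 goes from about 360° in the chair to 360° at the saddle and to about 360° in the boat-like form. The total pucker of the ring moves from 0.55 Å through 0.61 Å at the transition state to 0.74 Å. The twist about N4-C7 (zero when flat) measures about 0° at the saddle point. The opposite chair lies beyond this step and was not computed.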